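`C[c:7]1nc[cH:6][n:4][n:5]1.CC(C)(C)[C:2]#[CH:1]`

A methyl group sits on C7 of the six-membered ring of `C[c:7]1nc[cH:6][n:4][n:5]1`, and C7 is bonded to N5 and to a further ring nitrogen. C6, next to N4, bears a hydrogen. In `CC(C)(C)[C:2]#[CH:1]` a tert-butyl group sits on C2, the inner alkyne carbon, and C1, at the terminal end, bears a hydrogen. The reaction as drawn is `C[c:7]1nc[cH:6][n:4][n:5]1.CC(C)(C)[C:2]#[CH:1]>>CC(C)(C)[c:2]1[cH:6]cn[c:7](C)[cH:1]1.[N:4]#[N:5]`. The step drawn here, read from left to right, is a Diels-Alder reaction of a triazine or pyridazine with an alkyne in which dinitrogen leaves in the same kinetic step. From the saddle point the path followed at this level leads down to the aromatic ring and dinitrogen and passes the bicyclic adduct's geometry without stopping at a minimum. C1 of the alkyne bonds to C7 of the ring, and C2 bonds to C6: C7-C1 and C6-C2 are the two new bonds. On the other side of the ring, C7-N5 and N4-C6 break, and N4 and N5 leave, still joined to each other, as dinitrogen, `N#N`. What is new in `CC(C)(C)[c:2]1[cH:6]cn[c:7](C)[cH:1]1` is a pyridine ring with one ring nitrogen, in which C7 bears the methyl group and is bonded to C1, while C2 bears the tert-butyl group and stands between C1 and C6. Counted from the separated molecules: electronic energies, gas phase, geometries from B3LYP-D3(BJ)/def2-SVP throughout. This step's barrier is 20.5 kcal/mol at B3LYP-D3(BJ)/def2-SVP and 24.0 kcal/mol at ωB97M-V/def2-TZVP: it moves by +3.5 kcal/mol. In its class 296 steps are computed alike, median move +4.1 kcal/mol; eight of ten moves range from +3.0 kcal/mol to +6.4 kcal/mol: this step lies inside that span. Take the barrier at B3LYP-D3(BJ)/def2-SVP of a next step computed alike and add the median of its class; the barrier at ωB97M-V/def2-TZVP should lie within 2.3 kcal/mol of that: for eight of ten or more of the counted steps the allowance was enough. Left as it stands, this step's 20.5 kcal/mol at B3LYP-D3(BJ)/def2-SVP lies 3.5 kcal/mol from its barrier at ωB97M-V/def2-TZVP; adding the median gives 24.6 kcal/mol and leaves 0.6 kcal/mol: within the allowance. The 296 steps counted include this step.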